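How high is the barrier when these two molecules react, and where along the path does the transition state lie?

We start at the reactant end of the path, where each molecule has the bonds it is drawn with. One partner is the diazo compound `C[CH:6]=[N+:7]=[N-:2]`. Its carbon C6 carries a methyl group and one hydrogen, and a chain of three atoms runs from C6 through N7 to the terminal N2. As drawn, N7 bears the formal positive charge and N2 the formal negative charge. The other partner is the alkene `C[C:9](Oc1ccccc1)=[CH2:4]`. Its carbon C9 carries a methyl group and a phenoxy group, and its double bond joins C9 to the methylene end, C4.

Now read the whole change as drawn: `C[CH:6]=[N+:7]=[N-:2].C[C:9](Oc1ccccc1)=[CH2:4]>>C[C@@H:6]1[N:7]=[N:2][CH2:4][C@@:9]1(C)Oc1ccccc1`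

As drawn, from left to right, this step is a 1,3-dipolar cycloaddition of a diazo compound to an alkene.

Compare the two sides atom by atom. Every atom of the two partners appears in the one molecule on the right, `C[C@@H:6]1[N:7]=[N:2][CH2:4][C@@:9]1(C)Oc1ccccc1`, and no hydrogen has moved. That molecule holds a five-membered ring, running C6, N7, N2, C4, C9 and back to C6. Two bonds form to close it: C6-C9 and N2-C4. The drawing also tells us that C6-N7 drops to a single bond and that C9-C4 drops to a single bond. N7-N2 is drawn double on both sides. The phenoxy group and the two methyl groups keep their places on C9 and C6.

To follow the reaction, keep your eye on the two new bonds, C6-C9 and N2-C4. Two conventions will help us read the numbers. Unless something else is named, an energy here is an electronic energy at B3LYP-D3(BJ)/def2-SVP in the gas phase and a barrier is counted from the complex of the two partners. Also, by bond order is meant the Wiberg bond order in the IAO basis.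

Where does the transition state lie? The transition state lies at 42% of the stretch of the path in which the bonds change. Look there at C6-C9 and N2-C4: at 42% of the stretch of the path in which the bonds change, the electronic energy at B3LYP-D3(BJ)/def2-SVP in the gas phase is 19.4 kcal/mol above the complex of the two partners, with C6-C9 at 2.24 Å (bond order 0.35), N2-C4 at 2.24 Å (0.33).

How high is the barrier itself? The climb comes out as a 19.4 kcal/mol barrier in electronic energy above the complex of the two partners at B3LYP-D3(BJ)/def2-SVP in the gas phase. Beside it stands a 21.4 kcal/mol barrier in electronic energy above the complex of the two partners at ωB97M-V/def2-TZVP//B3LYP-D3(BJ)/def2-SVP in the gas phase.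

How far have the two forming bonds come at the transition state? Early or late is judged here by the bond orders: on average the two forming bonds have come 35% of their way at the transition state (early under 40%, late over 60%), which makes it early; the place on the way, in per cent of the stretch, is a second measure.

The path has a single stage. Now look once more at C6-C9 and N2-C4: at 100% of the stretch of the path in which the bonds change, the electronic energy at B3LYP-D3(BJ)/def2-SVP in the gas phase is 17.5 kcal/mol below the complex of the two partners, with C6-C9 at 1.64 Å (bond order 0.92), N2-C4 at 1.61 Å (0.93).

At 100% of that stretch the path is not yet at its end: the energy there lies 7.4 kcal/mol above the minimum at the product end of the path. The calculation gives a reaction energy that comes to -24.9 kcal/mol in electronic energy between the minima at the two ends of the path at B3LYP-D3(BJ)/def2-SVP in the gas phase. B3LYP-D3(BJ)/def2-SVP puts this step's reaction energy too high: on the same geometries ωB97M-V/def2-TZVP gives -33.0 kcal/mol.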